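The bonds that have to be made and broken are named by the labels of the drawn step, `CN1CC[N:2](CCCOc2ccc(/C=C/c3cc(=O)c(O)cn3C)cc2)CC1.C=C[CH2:7][Br:9]>>C=C[CH2:7][N+:2]1(CCCOc2ccc(/C=C/c3cc(=O)c(O)cn3C)cc2)CCN(C)CC1.[Br-:9]`. N2-C7 forms and C7-Br9 breaks. N2 is a ring nitrogen of the substrate, bonded to three carbons, two in the ring and one in the propyl chain. C7 is the methylene carbon of the allyl bromide, bonded to Br9 and to the vinyl group. In the product N2 is bonded to four carbons and carries a positive formal charge, and Br9 stands apart as bromide. The step drawn here, read from left to right, is a displacement of halide from an alkyl halide by a tertiary amine.

How high is the barrier of this step? Does it remain one number when the kind of energy changes, or when the count begins elsewhere? As a convention, unless something else is named, an energy here is an electronic energy from OrbMol v2 in the gas phase and a barrier is counted from the separated molecules. Behind the numbers is a neural network potential, OrbMol v2, built to match ωB97M-V/def2-TZVPD; only one starting conformer was followed. For the saddle point of this step, the calculation finds a barrier of 22.0 kcal/mol, in electronic energy, above the separated molecules.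

Bare electronic energy is the first kind on hand. Free energy comes next: the barrier, counted from the separated molecules, rises by 15.2 kcal/mol when free energy (low modes after Grimme, 1 atm) takes the place of electronic energy. In that kind of energy the saddle point stands at a barrier of 37.2 kcal/mol, in free energy (low modes after Grimme, 1 atm), above the separated molecules. A standard state is the fixed concentration, or pressure, assigned to every species when a free energy is quoted. Moving to a standard state of concentration, the barrier, counted from the separated molecules, rises by 13.3 kcal/mol when free energy (low modes after Grimme, 1 M) takes the place of electronic energy. The same saddle point then stands at a barrier of 35.3 kcal/mol, in free energy (low modes after Grimme, 1 M), above the separated molecules.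

There remains the question of where the count begins. For two partners, the separated molecules offer one zero and the pair held to each other offers another. Counted from the complex of the two partners the barrier in electronic energy is 5.4 kcal/mol higher than counted from the separated molecules. In electronic energy, the saddle point stands at a barrier of 27.4 kcal/mol, in electronic energy, above the complex of the two partners. In free energy, it stands at a barrier of 29.1 kcal/mol, in free energy (low modes after Grimme, 1 atm), above the complex of the two partners.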